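`CC[N+:9](=[CH2:4])[O-:2].N#CC[CH:6]=[CH2:3]`

The ring to keep in view is the one the reacting atoms form at the saddle point: five atoms, O2, N9, C4, C6 and C3, with an endo shape, cyanomethyl being the reference group. The reaction as drawn: `CC[N+:9](=[CH2:4])[O-:2].N#CC[CH:6]=[CH2:3]>>CC[N:9]1[CH2:4][C@@H:6](CC#N)[CH2:3][O:2]1`. As drawn, from left to right, this step is a 1,3-dipolar cycloaddition of a nitrone to an alkene.

Start with the nitrone, `[CH2:4]=[N+:9]([O-:2])CC`. Its three-atom unit runs O2, N9, C4. O2 carries the formal negative charge and N9 the formal positive charge, N9 bears an ethyl group, and C4 is a methylene end double-bonded to N9. Now the alkene, `[CH2:3]=[CH:6]CC#N`. It is terminal: C3 is a methylene end double-bonded to C6, and C6 bears one hydrogen and the cyanomethyl group, the one substituent on the alkene. Two bonds form. C4-C6 joins the carbon end of the nitrone to the substituted alkene carbon, and O2-C3 joins the oxygen end to the methylene end of the alkene. C4-N9 drops to a single bond, and C6-C3 drops to a single bond. The product, `CC[N:9]1[CH2:4][C@@H:6](CC#N)[CH2:3][O:2]1`, is a neutral five-membered ring holding both new bonds, with the formal charges gone. N9 is now an amine-type nitrogen with its ethyl group, bonded to O2 in the ring, and C6 is a stereocentre as drawn.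

B3LYP-D3(BJ)/def2-SVP for energies, geometries and harmonic frequencies alike, ideal gases at 298.15 K and 1 atm each; in this class two molecules meet at the saddle point, and barriers count from the separated molecules. To the electronic barrier are added the changes in zero-point energy and thermal enthalpy and the entropy term, which is minus the temperature times the change in entropy. In free energy the barrier of this step reads 21.0 kcal/mol, in electronic energy 6.7 kcal/mol: they differ by the correction, +14.3 kcal/mol. Taken alone the entropy term amounts to +13.4 kcal/mol; joining two freely moving molecules into one unit at the saddle point trades translation and rotation for vibration. The class is counted over 318 steps: their median correction is +14.6 kcal/mol, and four in five of them fall between +13.6 kcal/mol and +15.5 kcal/mol; the step told here lies inside that range. On a further step of the class add 14.6 kcal/mol to the electronic barrier and keep a margin of 1.0 kcal/mol: that held in at least four of five counted steps. Checked on this step itself: 21.3 kcal/mol from the rule, 21.0 kcal/mol from the calculation, a distance of 0.3 kcal/mol, inside the margin.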